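Take the step as drawn, `FC(F)(F)/[CH:7]=[CH:6]/[CH:3]=[CH2:2].O=C1NC(=O)[CH:9]=[CH:5]1>>O=C1NC(=O)[C@H:9]2[C@H:7](C(F)(F)F)[CH:6]=[CH:3][CH2:2][C@@H:5]12`, and look at what sits on the reacting atoms. C7 carries the trifluoromethyl group, and C2 is a methylene end. C5 and C9 belong to the five-membered ring: each bears one hydrogen and is bonded to one carbonyl carbon, and the ring's nitrogen stands between the two carbonyl groups.

What must change? Two bonds form, C2-C5 and C7-C9. C5-C9 drops to a single bond, C3-C6 rises to a double bond, and C2-C3 and C6-C7 each drop to a single bond. In the product, C2, C3, C6, C7, C9 and C5 make up a six-membered ring, fused to the five-membered one.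

The step drawn here, read from left to right, is a Diels-Alder reaction.

The saddle point of this step is exo, and its reacting atoms form a ring of six atoms. You have it, with the minima on both sides, as optimised at B3LYP-D3(BJ)/def2-SVP. Each other level you meet here is a single point on those geometries. Two questions are open: what does each of those levels do to the barrier, and how high is the barrier at each one? What follows is electronic energy at B3LYP-D3(BJ)/def2-SVP in the gas phase, with each barrier counted from the separated molecules, wherever nothing else is named.

Take the shifts first, one level after the other. Set against B3LYP-D3(BJ)/def2-SVP, B3LYP/6-31G(d)//B3LYP-D3(BJ)/def2-SVP raises the barrier, counted from the separated molecules, by 10.4 kcal/mol; both barriers are in electronic energy in the gas phase. What does the second single point do to this saddle point? Set against B3LYP-D3(BJ)/def2-SVP, ωB97X-D/6-311+G(d,p)//B3LYP-D3(BJ)/def2-SVP raises the barrier, counted from the separated molecules, by 7.5 kcal/mol; both barriers are in electronic energy in the gas phase.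

And the barriers themselves? With the saddle point and the minima on both sides kept as optimised at B3LYP-D3(BJ)/def2-SVP, the barrier in electronic energy above the separated molecules in the gas phase comes to 10.8 kcal/mol at B3LYP-D3(BJ)/def2-SVP, 21.2 kcal/mol at B3LYP/6-31G(d) and 18.3 kcal/mol at ωB97X-D/6-311+G(d,p).

Now you can turn from the saddle point to the two sides of the step. What lies between the reactants and the product? At the level of the geometries, the calculation places a -50.9 kcal/mol reaction energy between the separate, relaxed molecules of the two sides, in electronic energy at B3LYP-D3(BJ)/def2-SVP in the gas phase on this step. The first single point brings a -39.3 kcal/mol reaction energy between the separate, relaxed molecules of the two sides, in electronic energy at B3LYP/6-31G(d)//B3LYP-D3(BJ)/def2-SVP in the gas phase. The second brings a -51.8 kcal/mol reaction energy between the separate, relaxed molecules of the two sides, in electronic energy at ωB97X-D/6-311+G(d,p)//B3LYP-D3(BJ)/def2-SVP in the gas phase.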